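A ring of four reacting atoms: every transition state here has one. Which four atoms they are differs from channel to channel. I read the reactants now, `N=C(N)N` and `C=CC`. The first has one carbon bonded to three nitrogens, one of them by a double bond. The second has a carbon-carbon double bond and a methyl group.

I write out channel 2: `N=[C:6](N)[NH2:9].C[CH:5]=[CH2:3]>>[H]/N=[C:6](\N)[C@H:5](C)[CH2:3][NH2:9]`. C5-C6 forms. C3-N9 forms. C6-N9 breaks. C5-C3 drops to a single bond. In the reactant N9 is bonded to C6; in the product it is bonded to C3. C5 carries the methyl group.

Now channel 4: `N[C:6](N)=[NH:8].C[CH:5]=[CH2:3]>>C[C@H:5]1[NH:8][C:6](N)(N)[CH2:3]1`. Here the nitrogen in play is N8, the doubly bonded one. C3-C6 forms. C5-N8 forms. C5-C3 drops to a single bond, and C6-N8 drops to a single bond. Nothing breaks outright. The product is drawn as a four-membered ring. C6 ends up bonded to the methylene carbon here, where channel 2 bonds it to the carbon with the methyl group.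

Channel 1 is another kind of step: `N=[C:6](N)[NH2:4].C=[CH:5]C>>[H]/N=[C:6](/N)[C:5](=C)C.[NH3:4]`. C5-C6 forms. H5-N4 forms. C5-H5 breaks. C6-N4 breaks. In the product the carbon-carbon double bond is drawn as in the reactant, and N4 leaves as `N`.

Channel 3 has the same pattern: `N=[C:6](N)[NH2:9].C=[CH:5]C>>[H]/N=[C:6](\N)[C:5](=C)C.[NH3:9]`. C5-C6 forms. H5-N9 forms. C5-H5 breaks. C6-N9 breaks. I compare the drawn products, `[H]/N=C(/N)C(=C)C` and `[H]/N=C(\N)C(=C)C`. They are the two geometric forms about the carbon-nitrogen double bond. That is the fork, and I commit to it.

Three questions now. How long are the changing bonds at each saddle point? How far has each come? How high is each barrier?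

One definition comes in here: by bond order is meant the Wiberg bond order in the IAO basis, at B3LYP-D3(BJ)/def2-SVP on the data set's geometries.

I begin with channel 2. The optimised structure has 2.09 Å for C5-C6 and 1.84 Å for C3-N9 and 1.54 Å for C6-N9 at the transition state of channel 2. On how far each has come: C5-C6 has made 38% of its change in bond order, C3-N9 has made 53% of its change in bond order, and C6-N9 has made 25% of its change in bond order.

Channel 4 next. Its saddle point shows 2.59 Å for C3-C6 and 1.60 Å for C5-N8 at the transition state of channel 4. On the new bonds: C3-C6 has made 12% of its change in bond order, and C5-N8 has made 78% of its change in bond order.

Channel 1 next. Its saddle point shows 2.28 Å for C5-C6 and 1.09 Å for H5-N4 and 1.79 Å for C5-H5 and 1.57 Å for C6-N4 at the transition state of channel 1. On the new bonds: C5-C6 has made 29% of its change in bond order, and H5-N4 has made 71% of its change in bond order. For the remaining two bonds: C5-H5 has made 82% of its change in bond order, and C6-N4 has made 30% of its change in bond order.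

Channel 3 remains. Its saddle point shows 2.32 Å for C5-C6 and 1.08 Å for H5-N9 and 1.84 Å for C5-H5 and 1.53 Å for C6-N9 at the transition state of channel 3. On the new bonds: C5-C6 has made 27% of its change in bond order, and H5-N9 has made 73% of its change in bond order. For the remaining two bonds: C5-H5 has made 84% of its change in bond order, and C6-N9 has made 26% of its change in bond order.

Now the energies: unless something else is named, an energy here is an electronic energy at B3LYP-D3/TZVP in the gas phase, and a barrier is counted from the separate reactants, each as the data set optimised it on its own. The energies are the RGD1 data set's own, at B3LYP-D3/TZVP; the set assigned each saddle point to its reaction with a trained classifier and reports no path followed from any of them at a DFT level; bond orders and charges are ours, at B3LYP-D3(BJ)/def2-SVP on the data set's geometries.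

How high is each barrier? In the calculation, in rising order of the barrier in electronic energy at B3LYP-D3/TZVP in the gas phase (above the separate reactants, each as the data set optimised it on its own): channel 4, 55.4 kcal/mol; channel 2, 64.5 kcal/mol; channel 3, 77.2 kcal/mol; channel 1, 79.9 kcal/mol.

Channels 2 and 4 are the pair in which C5-C3 drops to a single bond. For that pair, the barrier in electronic energy at B3LYP-D3/TZVP in the gas phase (above the separate reactants, each as the data set optimised it on its own) of channel 4 lies 9.1 kcal/mol below that of channel 2. No winner is named among these channels: the data set holds further channels from this reactant that are not told here.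

Now the reaction energies. In rising order of the reaction energy in electronic energy at B3LYP-D3/TZVP in the gas phase (between the molecules of the two sides, each as the data set optimised it on its own): channel 2, -12.8 kcal/mol; channel 1, -0.4 kcal/mol, and channel 3, -0.4 kcal/mol, about the same; channel 4, 5.6 kcal/mol. Does the reaction energy go along with the barrier here? Among the four channels, in three of the five pairs that differ in both, the lower barrier in electronic energy at B3LYP-D3/TZVP in the gas phase goes with the higher reaction energy, in the other two with the lower: the two do not go one way together; in one further pair the barrier differs though the reaction energy does not.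

Back to the saddle points, one question at a time. Where does each lie between reactant and product? The transition state of channel 2 is early, and the transition state of channel 4 is central. The transition state of channel 1 is central, and the transition state of channel 3 is central.

In channel 2 one carbon-nitrogen bond forms and another breaks. How do those two compare? By length, C3-N9 at the transition state of channel 2, 1.84 Å, is longer than C6-N9, 1.54 Å. By bond order, C3-N9 is further along than C6-N9 at the transition state of channel 2.

In channel 4, which new bond has come further? At the transition state of channel 4, C5-N8 is further along than C3-C6.

In channel 1, how do the two bonds at H5 stand against the two bonds at C6? At the transition state of channel 1, H5-N4 is further along than C5-C6, and H5-N4 is further along than C6-N4 at the transition state of channel 1. At the transition state of channel 1, C5-H5 is further along than C5-C6, and C5-H5 is further along than C6-N4 at the transition state of channel 1.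

I put the same question to channel 3. H5-N9 is further along than C5-C6 at the transition state of channel 3, and at the transition state of channel 3, C6-N9 is less advanced than H5-N9. At the transition state of channel 3, C5-H5 is further along than C5-C6, and C5-H5 is further along than C6-N9 at the transition state of channel 3.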